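Which bonds have to be made and which broken in `ClC=[C:2]=[O:8].C[C:9](Cl)=[C:4]=O>>C[C@@:9]1(Cl)/[C:2](=C\Cl)[O:8][C:4]1=O`?

As drawn, from left to right, this step is a [2+2] cycloaddition of two ketenes to a 4-alkylidene beta-lactone (the diketene type).

The new bonds are C9-C2 and C4-O8. Two existing bonds change as well: C9-C4 drops to a single bond, and C2-O8 drops to a single bond. No bond breaks outright, and that makes this a count you can do straight from the drawing.

What are the two molecules? On the left stands `[O:8]=[C:2]=CCl`, a ketene. Read along its chain of atoms: a carbon bearing one chlorine and one hydrogen, then C2, then O8. C2 is the central carbon, double-bonded to both of its neighbours. Its partner, `C[C:9](Cl)=[C:4]=O`, is a ketene too. Here the end carbon is C9, which bears a methyl group and a chlorine. C4 is the central carbon, double-bonded to C9 and to an oxygen that carries no label.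

Which atom meets which? Look at the new bonds again. The central carbon C2 meets the end carbon C9, and the oxygen O8 meets the central carbon C4. Chloroketene reacts through its carbon-oxygen double bond, and its partner reacts through its carbon-carbon double bond.

And what is new in `C[C@:9]1(Cl)[C:4](=O)[O:8]/[C:2]1=C/Cl`? You now have a four-membered ring of C9, C2, O8 and C4. C9 is a stereocentre, with its methyl group and its chlorine beside two ring bonds. C2 bears a double bond outside the ring to the chlorine-bearing carbon. O8 links C2 and C4, and C4 still carries its carbonyl oxygen.

B3LYP-D3(BJ)/def2-SVP, gas phase, for energies, geometries and harmonic frequencies alike; in this class two molecules meet at the saddle point, and both barriers count from the separated molecules.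

Zero-point energy is what a molecule's vibrations keep at absolute zero; a barrier takes in its change from starting point to saddle point.

This reaction's barrier: 13.9 kcal/mol in electronic energy, 14.6 kcal/mol with zero-point energy; the correction is +0.7 kcal/mol.

Four in five of 272 counted reactions of the class show a correction from +0.8 kcal/mol to +1.9 kcal/mol, median +1.3 kcal/mol.

For a further reaction of the class: its electronic barrier plus 1.3 kcal/mol, margin 0.6 kcal/mol: enough in at least four of five counted reactions.

This reaction's own sum, 15.2 kcal/mol, misses the computed 14.6 kcal/mol by 0.6 kcal/mol: inside the margin.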